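A: Start with the bonds to be made and broken in `COC(=O)c1c[n:8][c:6]([N:5]=[N+:2]=[N-:3])s1>>COC(=O)c1c[n:8]2[c:6](s1)[n:5][n:2][n:3]2`. N8-N3 is the one bond that forms, and none breaks outright.

B: And the other labelled atoms?

A: C6-N5, N5-N2, N2-N3 and N8-C6 stay in place as connections; each of them changes only in order.

B: Walk me through the structures.

A: The reactant has one five-membered ring, which holds sulfur and carries the ester group on the carbon next to sulfur. The azide chain hangs on C6, the ring carbon between N8 and sulfur, and runs N5, N2, N3. N8 is bonded to C6 and N3 stands at the free end of that chain, so N8-N3 closes a new ring. In the drawn product two five-membered rings share an edge.

B: What do we call this step?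

A: As drawn, from left to right, this step is an azide-tetrazole ring closure.

B: Then what stays open? How high is the barrier, where does the transition state lie, how many stages does the path run in, and how does the energy of one end of the path compare with that of the other?

A: Those questions need conventions. Unless something else is named, an energy here is an electronic energy at B3LYP-D3(BJ)/def2-SVP in the gas phase, and a barrier is counted from the minimum at the reactant end of the path. By bond order is meant the Wiberg bond order in the IAO basis.

B: What do we watch along the way?

A: The contact between the two nitrogens that end up bonded, given by its distance and its bond order. At 2% of the stretch of the path in which the bonds change the electronic energy at B3LYP-D3(BJ)/def2-SVP in the gas phase is 16.8 kcal/mol above the minimum at the reactant end of the path, with N8-N3 at 2.42 Å (bond order 0.10).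

B: Now the top of the climb. How high is it?

A: The climb comes out as a 24.4 kcal/mol barrier in electronic energy above the minimum at the reactant end of the path at B3LYP-D3(BJ)/def2-SVP in the gas phase. Beside it stands a 22.5 kcal/mol barrier in electronic energy above the minimum at the reactant end of the path at ωB97M-V/def2-TZVP//B3LYP-D3(BJ)/def2-SVP in the gas phase.

B: And where on the stretch does that top lie?

A: The transition state lies at 50% of the stretch of the path in which the bonds change. Judged by how far the bond changes have come, the transition state is central.

B: The new bond is the one to follow. At what point of the stretch has N8-N3 come midway through its change?

A: N8-N3 reaches half of its change at 59% of the stretch of the path in which the bonds change.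

B: Is there a stop anywhere between the two ends?

A: The path runs in one stage.

B: What is there to look at on the far side of the summit?

A: The same pair of atoms, N8 and N3. At 74% of the stretch of the path in which the bonds change the electronic energy at B3LYP-D3(BJ)/def2-SVP in the gas phase is 21.0 kcal/mol above the minimum at the reactant end of the path, with N8-N3 at 1.67 Å (bond order 0.81). The point at 74% of that stretch is not the path's end: its energy stands 13.4 kcal/mol above the minimum at the product end of the path. The calculation gives a reaction energy in electronic energy between the minima at the two ends of the path at B3LYP-D3(BJ)/def2-SVP in the gas phase that comes to 7.6 kcal/mol.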